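The step as drawn is `c1cncc([C@H:5]([CH:2]=[CH2:6])[O:4][C:3]#[N:9])c1>>c1cncc(/[CH:5]=[CH:2]\[CH2:6][N:9]=[C:3]=[O:4])c1`. As drawn, from left to right, this step is a [3,3]-sigmatropic rearrangement of an allylic cyanate or thiocyanate to an isocyanate or isothiocyanate. In the reactant `[CH2:6]=[CH:2][C@H:5]([O:4][C:3]#[N:9])c1cccnc1`, a pyridine ring carries, at a position meta to the ring nitrogen, the stereocentre C5, which also bears one hydrogen, a vinyl group and the oxygen O4 of a cyanate group. The vinyl group is joined to C5 through C2, which bears one hydrogen and no other substituent; its outer end, C6, is a terminal methylene carbon. O4 links C5 to the cyano group, whose carbon is C3 and whose nitrogen is N9, a terminal atom with no substituent. C6 and N9 are thus the open ends of the two unsaturated groups on C5, and they are the pair joined in this step. The pyridine ring lies outside the reacting atoms and is drawn the same on both sides of the arrow. Reading one structure against the other, N9-C6 forms and O4-C5 breaks. Four other bonds change their drawn order: C3-O4 rises to a double bond, N9-C3 goes from triple to double, C5-C2 rises to a double bond, and C2-C6 drops to a single bond. At the saddle point the reacting atoms form a ring of six atoms: C5, C2, C6, N9, C3 and O4. The product `[O:4]=[C:3]=[N:9][CH2:6]/[CH:2]=[CH:5]\c1cccnc1` has a new isocyanate group on the methylene carbon C6; C5, the stereocentre of the reactant, is an alkene carbon in it, and its double bond to C2 is drawn with the pyridine ring and C6 cis. The geometries come from B3LYP-D3(BJ)/def2-SVP; the barriers, electronic energies in the gas phase, count from the reactant at its lowest located minimum. From B3LYP-D3(BJ)/def2-SVP to ωB97M-V/def2-TZVP this step's barrier goes from 12.3 kcal/mol to 17.9 kcal/mol: by +5.6 kcal/mol. In its class, 165 steps computed alike, the same change comes to +5.1 kcal/mol in the median and to between +4.1 kcal/mol and +6.9 kcal/mol in eight of ten: this step lies inside that span. A next step of this class computed alike: its barrier at B3LYP-D3(BJ)/def2-SVP plus the class's median, give or take 1.8 kcal/mol, is what to expect at ωB97M-V/def2-TZVP: it held in eight of ten or more of these steps. On this step itself 12.3 kcal/mol with the median added gives 17.4 kcal/mol, 0.5 kcal/mol from the 17.9 kcal/mol at ωB97M-V/def2-TZVP: within that allowance.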